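Which bonds change in this step, and what sits at each reacting atom?

Let us start with the groups at the reacting atoms, each of which has a label in the drawing: `CC(=O)[N-:1][N+:9](C)=[CH2:5].N#C[CH:3]=[CH2:7]>>CC(=O)[N:1]1[N:9](C)[CH2:5][CH2:7][C@H:3]1C#N`. As drawn, from left to right, this step is a 1,3-dipolar cycloaddition of an azomethine imine to an alkene.

Take the dipole on the left. N1 carries the acetyl group and the formal negative charge, and it is bonded to N9. N9 carries a methyl group and the formal positive charge, and a double bond joins it to C5, a methylene end with two hydrogens. Now the alkene, the second molecule on that side. C3 carries the cyano group and one hydrogen, while C7 is a methylene end, and a double bond joins these two carbons.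

On the right stands one neutral molecule, a five-membered ring with two neighbouring nitrogens, drawn with a single stereocentre. Now read the changes off the labels. C5-C7 forms, linking the methylene end of the dipole to the methylene end of the alkene. N1-C3 is the other new bond, and it closes the ring. No bond is gone entirely: C5-N9 drops to a single bond, and C7-C3 drops to a single bond. The stereocentre is C3, which stands between N1 and C7.

The geometries come from B3LYP-D3(BJ)/def2-SVP and stay the same at both levels; the comparison is of electronic energies in the gas phase; reaction energies are differences between the separate, relaxed molecules of the two sides. The reaction energy of this step is -34.1 kcal/mol at B3LYP/def2-SVP, -42.1 kcal/mol at B3LYP-D3(BJ)/def2-SVP; that is a shift of -8.0 kcal/mol. For this class (238 counted steps), the median shift is -8.8 kcal/mol, with eight of ten between -10.7 kcal/mol and -7.3 kcal/mol; this step, one of those counted, lies inside that span. With a further step of this class in hand, the reaction energy at B3LYP-D3(BJ)/def2-SVP is estimated as the one at B3LYP/def2-SVP less 8.8 kcal/mol, give or take 1.9 kcal/mol (how far the span above reaches from its median); the margin tells how well the one level can stand in for the other in this class, not how accurate either is. Applied to this step, the rule turns -34.1 kcal/mol into -42.9 kcal/mol (less 8.8 kcal/mol), where B3LYP-D3(BJ)/def2-SVP gives -42.1 kcal/mol, 0.8 kcal/mol away, inside the margin.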